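The question: which bonds change in `C=CC[N:5]=[N+:2]=[N-:4].C[C:7]#[CH:3]>>C=CC[n:5]1[n:2][n:4][cH:3][c:7]1C`, and what stands at the reacting atoms?

The step drawn here, read from left to right, is a 1,3-dipolar cycloaddition of an azide to an alkyne.

Two bonds have to be made, N5-C7 and N4-C3, and no atom leaves its partner. N5-N2 and N2-N4 are drawn as double bonds in the azide, allyl azide, and C7-C3 as a triple bond in the alkyne, propyne; in the product, all three are bonds of the ring. That ring has five atoms: N5, N2, N4, C3 and C7. In the azide, N5 carries the allyl group, N2 the positive formal charge and N4 the negative one. In the alkyne, C7 carries the methyl group and C3 a hydrogen. The product, drawn with no formal charges, has the allyl group and the methyl group on the neighbouring ring atoms N5 and C7.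

The structures are the gas-phase ones throughout, and a solvent model is laid on them in single-point calculations; every barrier is taken from the separated molecules; barriers are told in electronic energy, at B3LYP-D3(BJ)/def2-SVP. For this step the calculation gives a barrier of 13.7 kcal/mol in the gas phase and of 14.8 kcal/mol in a conductor-like polarizable continuum model of toluene; the shift with the change of medium is +1.1 kcal/mol. With 486 steps of this class counted, the shift of the barrier has +1.1 kcal/mol as its median and +0.6 kcal/mol to +1.7 kcal/mol as the span of eight in ten; this step belongs to those counted and lies within that span. Turning to a further step of this class, add 1.1 kcal/mol to its barrier in the gas phase to estimate the one in the conductor-like model of toluene; that estimate has a margin of 0.6 kcal/mol (so far does the span reach from its median); no error of a continuum model is in that margin, only the spread of the shift; the margin of this class is larger than half of its median shift (0.6 kcal/mol against 1.1 kcal/mol): in eight of ten counted steps the barrier shifts the same way, by +0.6 kcal/mol at one end and +1.7 kcal/mol at the other. For the step at hand, 13.7 kcal/mol plus 1.1 kcal/mol gives 14.8 kcal/mol, the very value computed in the conductor-like model of toluene, to the tenth; the barrier in the gas phase, left as it is, lies 1.1 kcal/mol from the value computed in the conductor-like model of toluene.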